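At the reactant end of the path the two molecules are intact, as on the left of this reaction: `O=C1CC[N+:9](=[CH2:1])[N-:2]1.C[C:3](CO)=[CH2:6]>>C[C@@:3]1(CO)[N:2]2C(=O)CC[N:9]2[CH2:1][CH2:6]1`. The step drawn here, read from left to right, is a 1,3-dipolar cycloaddition of an azomethine imine to an alkene.

The azomethine imine `C=[N+]1CCC(=O)[N-]1` is built on a ring of five atoms, two of them adjacent nitrogens and one a carbonyl carbon. In the labelled drawing `O=C1CC[N+:9](=[CH2:1])[N-:2]1`, N9 carries the positive formal charge and a double bond to the methylene carbon C1, which stands outside the ring. N2, the ring neighbour of N9, carries the negative formal charge and is also bonded to the carbonyl carbon. The alkene `C[C:3](CO)=[CH2:6]` has two distinct ends: C6 is a terminal methylene carbon, and C3 bears a methyl group and a hydroxymethyl group.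

Comparing the two sides of the reaction, two bonds form. C1-C6 joins the two methylene carbons, and N2-C3 joins the negatively charged nitrogen to the substituted alkene carbon. C1-N9 drops to a single bond, and C6-C3 drops to a single bond. The product `C[C@:3]1(CO)[CH2:6][CH2:1][N:9]2CCC(=O)[N:2]21` holds two five-membered rings that share a nitrogen-nitrogen bond, and it carries no formal charges. C3 is now a stereocentre with four different neighbours: N2, C6, the methyl group and the hydroxymethyl group. This discussion follows a single path, the one through the endo transition state.

What follows is electronic energy at B3LYP-D3(BJ)/def2-SVP in the gas phase, with each barrier counted from the complex of the two partners, wherever nothing else is named. Bond orders are Wiberg bond orders in the IAO basis.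

Along this path the atoms to watch are C1 with C6 and N2 with C3: once 24% of the stretch of the path in which the bonds change lies behind, the electronic energy at B3LYP-D3(BJ)/def2-SVP in the gas phase has come to 9.5 kcal/mol above the complex of the two partners; C1-C6 measures 2.37 Å (bond order 0.21), N2-C3 measures 2.56 Å (0.11). Where does the transition state lie on that stretch? 38% of the stretch of the path in which the bonds change lies before the transition state. How high does it stand? The calculation gives a barrier of 11.4 kcal/mol in electronic energy above the complex of the two partners at B3LYP-D3(BJ)/def2-SVP in the gas phase. Beside it stands a barrier of 15.2 kcal/mol in electronic energy above the complex of the two partners at ωB97M-V/def2-TZVP//B3LYP-D3(BJ)/def2-SVP in the gas phase. How far have the two forming bonds come at that point? At the transition state the two forming bonds stand, on average, at 32% of their change in bond order; under 40% counts as early and over 60% as late, so it is early; the per cent of the stretch measures something else, the place on the way. The path runs in one stage.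

Turning again to C1-C6 and N2-C3: once 98% of the stretch of the path in which the bonds change lies behind, the electronic energy at B3LYP-D3(BJ)/def2-SVP in the gas phase has come to 22.2 kcal/mol below the complex of the two partners; C1-C6 measures 1.55 Å (bond order 0.98), N2-C3 measures 1.61 Å (0.85). The point at 98% of that stretch is not the path's end: its energy stands 14.0 kcal/mol above the minimum at the product end of the path. The step as a whole has a reaction energy of -36.2 kcal/mol in electronic energy between the minima at the two ends of the path at B3LYP-D3(BJ)/def2-SVP in the gas phase.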